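`Cl[C:1]#[N+:9][O-:2].CC(=O)/[CH:4]=[CH:5]/C(C)C`

Let us draw the ring in which the bonds change: at the saddle point the reacting atoms C1, N9, O2, C5 and C4 form a ring of five atoms. Three of them come from `Cl[C:1]#[N+:9][O-:2]`, where C1 carries the chlorine and O2 carries the formal negative charge. The other two come from `CC(=O)/[CH:4]=[CH:5]/C(C)C`, where C4 sits beside the acetyl group and C5 bears the isopropyl group. Two bonds form, C1-C4 and O2-C5. The bond C1-N9 drops to a double bond and C4-C5 drops to a single bond. What we end with is `CC(=O)[C@@H:4]1[C:1](Cl)=[N:9][O:2][C@H:5]1C(C)C`, a ring closed in one step, with the chlorine still on C1.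

The saddle point and the minima on both sides of it are optimised at B3LYP-D3(BJ)/def2-SVP, and every other level is a single point on those structures. Before we write any energy on the board, the convention: energies are given in electronic energy at B3LYP-D3(BJ)/def2-SVP in the gas phase, unless something else is named, and a barrier is counted from the separated molecules.

How high is the barrier, and by how much does the number differ when we take the same structures to another level? We go through the levels by name, and we start with the shifts.

With one basis set, going from B3LYP-D3(BJ)/def2-SVP to M06-2X/6-311+G(d,p)//B3LYP-D3(BJ)/def2-SVP, in electronic energy in the gas phase, raises the barrier, counted from the separated molecules, by 4.2 kcal/mol. With the other basis set, going from B3LYP-D3(BJ)/def2-SVP to M06-2X/def2-TZVP//B3LYP-D3(BJ)/def2-SVP, in electronic energy in the gas phase, raises the barrier, counted from the separated molecules, by 7.7 kcal/mol. Then we turn to the next name on the board, where going from B3LYP-D3(BJ)/def2-SVP to PBE0-D3(BJ)/def2-TZVP//B3LYP-D3(BJ)/def2-SVP, in electronic energy in the gas phase, raises the barrier, counted from the separated molecules, by 2.8 kcal/mol. For the remaining level, going from B3LYP-D3(BJ)/def2-SVP to ωB97X-D/6-311+G(d,p)//B3LYP-D3(BJ)/def2-SVP, in electronic energy in the gas phase, raises the barrier, counted from the separated molecules, by 4.3 kcal/mol.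

Now the barriers themselves, written out side by side for this one saddle point: keeping the structures of the saddle point and of the minima on both sides as B3LYP-D3(BJ)/def2-SVP gave them, the barrier in electronic energy above the separated molecules in the gas phase is 2.2 kcal/mol at B3LYP-D3(BJ)/def2-SVP, 6.4 kcal/mol at M06-2X/6-311+G(d,p), 9.9 kcal/mol at M06-2X/def2-TZVP, 3.2 kcal/mol at PBE0-D3(BJ)/def2-SVP, 5.0 kcal/mol at PBE0-D3(BJ)/def2-TZVP and 6.5 kcal/mol at ωB97X-D/6-311+G(d,p).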